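`COC(=O)c1ccc([C:3]#[CH:9])cc1.C[S:7][OH:6]>>COC(=O)c1ccc(/[CH:3]=[CH:9]/[S@:7](C)=[O:6])cc1`

`FC(F)(F)[C:3]#[CH:9].C[S:7][OH:6]>>C[S@@:7](/[CH:9]=[CH:3]/C(F)(F)F)=[O:6]`

The two reactions drawn here belong to one class: read from left to right, each is a syn addition of a sulfenic acid to an alkyne over five centres, giving the vinyl sulfoxide.

The single change between the two structures is the group on C3: the 4-(methoxycarbonyl)phenyl member carries a benzene ring there, with a methoxycarbonyl group para to the alkyne, and the trifluoromethyl member carries a carbon bearing three fluorine atoms. Each alkyne is terminal: C3 holds the group, C9 holds a hydrogen, and C3-C9 is drawn as a triple bond. The partner in both reactions is the same sulfenic acid, in which S7 bears a methyl group and O6, and O6 bears H6. The bond changes as drawn are identical in the two members: C3-H6 forms, C9-S7 forms, and O6-H6 breaks. The varied group sits directly on a reacting atom, C3, the carbon of the new C3-H6 bond. Each product is a vinyl sulfoxide, with C3-C9 drawn as a double bond and the sulfur-oxygen bond, single in the acid, drawn double. In it, C3 holds the group and the former H6, C9 holds S7 and its own hydrogen, and S7 holds the methyl group and O6. The group and S7 stand on opposite sides of the double bond.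

Each structure is optimised at B3LYP-D3(BJ)/def2-SVP, and the harmonic frequencies are computed on it at the same level; the level and the medium stay the same throughout: B3LYP-D3(BJ)/def2-SVP, in the gas phase; both members' barriers are counted from the separated molecules; no lower barrier is named where the two lie within 1.0 kcal/mol; 298.15 K and 1 atm, ideal gas, are the conditions of the free energies; two freely moving molecules have become one body at the saddle point, which trades translation and rotation for vibration, and the free energy counts this trade where the electronic energy does not.

In electronic energy one finds a barrier of 9.3 kcal/mol for the 4-(methoxycarbonyl)phenyl member and of 3.3 kcal/mol for the trifluoromethyl member; the gap is 6.0 kcal/mol, and the lower barrier is the trifluoromethyl member's.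

The barriers in free energy are 19.7 kcal/mol for the 4-(methoxycarbonyl)phenyl member and 14.1 kcal/mol for the trifluoromethyl member: the trifluoromethyl member has the lower barrier, by 5.6 kcal/mol.

The change from electronic energy to free energy moves the 4-(methoxycarbonyl)phenyl member's barrier by +10.4 kcal/mol and the trifluoromethyl member's by +10.8 kcal/mol; taken as the trifluoromethyl member's barrier less the 4-(methoxycarbonyl)phenyl member's, the gap is -6.0 kcal/mol in electronic energy and -5.6 kcal/mol in free energy, a move of 0.4 kcal/mol.

Among 274 counted pairs that 197 reactions of the class form, by size, the median move is 10.3 kcal/mol for a barrier and 0.3 kcal/mol for a gap, and eight gaps of ten move by 0.7 kcal/mol or less; among the 119 pairs with a called gap in electronic energy the order is the same in free energy for 101, the other way round for none and too close to call for 18; this pair is among those counted.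

As for a further pair of this class, the gap in free energy is estimated as the gap in electronic energy, plus or minus 0.7 kcal/mol in eight cases of ten; a single barrier is another matter: its median move, 10.3 kcal/mol, is at least twice the gap's, 0.3 kcal/mol; how true the harmonic treatment is lies outside these numbers.

The gap of this pair moves by 0.4 kcal/mol, which lies within the 0.7 kcal/mol that covers eight cases of ten; the trifluoromethyl member has the lower barrier in electronic energy and in free energy alike: the order holds.

How often such an estimate holds was counted on some computed cases of the class; for further cases it may hold less often.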